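`[H]/N=[C-:7]\[NH+:3]=[N:6]/C.[CH4:8]`

Look at the atoms C7, C8, N6 and H8 in `[H]/N=[C-:7]\[NH+:3]=[N:6]/C.[CH4:8]>>[H]/N=[C:7](\[NH:3][NH:6]C)[CH3:8]`: which bonds have to be made, and which broken? In this step a carbon-carbon bond forms, a hydrogen-nitrogen bond forms, a carbon-hydrogen bond breaks and a nitrogen-nitrogen double bond becomes a single bond; the steps of its class, steps that start from two molecules, taken from a public data set and computed anew, all share this pattern of bonds between the same elements. The class takes in which changing bonds share an atom and leaves out all else in a structure; in size the members go up to 9 non-hydrogen atoms. Put labels on those changes and you have this: C8-C7 forms, N6-H8 forms, C8-H8 breaks, and N3-N6 drops to a single bond. What are the two molecules? The small one is methane: C8 is its carbon, and H8 is one of its four hydrogens. The other is an open chain of five non-hydrogen atoms. What sits at C7? You find an unlabelled nitrogen, which bears a hydrogen and is double-bonded to C7, and on the other side N3. C7 itself carries a formal negative charge and has no hydrogen. And N3? It carries one hydrogen and a formal positive charge, and it is double-bonded to N6. N6 bears a methyl group and has no hydrogen, so the chain ends there. Now the product, which you can read from what is new in it. C7 is neutral and bears C8 as a methyl group, N3 is neutral as well, and N6 bears the former H8 next to its methyl group. Electronic energies in the gas phase, barriers from the separated molecules; both levels on geometries from B3LYP-D3(BJ)/def2-SVP. This step's barrier is 22.5 kcal/mol at M06-2X/def2-TZVP and 22.4 kcal/mol at ωB97M-V/def2-TZVP: it moves by -0.1 kcal/mol. Eight of ten of the 44 steps of its class computed alike show a move between -1.4 kcal/mol and -0.1 kcal/mol, with a median of -0.9 kcal/mol: this step lies at the upper edge of that span. In eight of ten or more of these steps the class's median, added to the barrier at M06-2X/def2-TZVP, gave the barrier at ωB97M-V/def2-TZVP to within 0.8 kcal/mol: on a next step of the class computed alike allow for that much. If nothing is added, this step's barrier at M06-2X/def2-TZVP is 0.1 kcal/mol off the one at ωB97M-V/def2-TZVP; the class's median added gives a sum of 21.6 kcal/mol, 0.8 kcal/mol away: within the allowance; on this step the median added makes the miss larger, not smaller. This step is itself among the 44 steps counted.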